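Two bonds to settle in `C[C:1]#[N+:6][CH-:3]/[CH:9]=[C:7](/c1ccc(Br)cc1)[CH3:5]>>C/[CH:1]=[N:6]/[CH:3]=[CH:9]\[C:7](c1ccc(Br)cc1)=[CH2:5]`: H5-C1 has to form and H5-C5 has to break. As drawn, from left to right, this step is a [1,6] shift of hydrogen from a methyl group, cis to the dipole on the far carbon of the vinyl group, to the nitrile carbon of a C-vinyl nitrile ylide, giving a 2-azatriene.

I read the chain. C5 is the methyl carbon on C7, and C7 also carries the bromophenyl ring. C1 is the nitrile carbon, and it carries the other methyl group. Between C5 and C1 the path runs through C7, C9, C3 and N6. So H5 has to cross from one end of that chain to the other. In the same step, C5-C7 rises to a double bond, C7-C9 drops to a single bond, C9-C3 rises to a double bond and C1-N6 drops from a triple to a double bond. The product carries no formal charges. That is the bookkeeping, and I move on.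

The calculation optimised the saddle point and the minima on both sides at B3LYP-D3(BJ)/def2-SVP. Every other level is a single point on those structures. How high is the barrier at the level of the optimisation? What do the other levels give on those structures?

One convention before any energy: unless something else is named, barriers are counted from the reactant at its lowest located minimum and given in electronic energy, in the gas phase, at B3LYP-D3(BJ)/def2-SVP. I start with the geometry's own level, which has a barrier of 12.5 kcal/mol above the reactant at its lowest located minimum, in electronic energy at B3LYP-D3(BJ)/def2-SVP in the gas phase. Changing the basis set alone gives a barrier of 12.1 kcal/mol above the reactant at its lowest located minimum, in electronic energy at B3LYP-D3(BJ)/6-31G(d)//B3LYP-D3(BJ)/def2-SVP in the gas phase. Keeping that basis set and changing the functional gives a barrier of 13.7 kcal/mol above the reactant at its lowest located minimum, in electronic energy at M06-2X/6-31G(d)//B3LYP-D3(BJ)/def2-SVP in the gas phase. A third functional, on the basis set of the optimisation, gives a barrier of 10.9 kcal/mol above the reactant at its lowest located minimum, in electronic energy at PBE0-D3(BJ)/def2-SVP//B3LYP-D3(BJ)/def2-SVP in the gas phase. The last level pairs a fourth functional with a third basis set, and there I have a barrier of 13.8 kcal/mol above the reactant at its lowest located minimum, in electronic energy at ωB97M-V/def2-TZVP//B3LYP-D3(BJ)/def2-SVP in the gas phase.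

Now the product end of the path, in the same order. I begin with a reaction energy that comes to -18.9 kcal/mol between the reactant and the product, each at its lowest located minimum, in electronic energy at B3LYP-D3(BJ)/def2-SVP in the gas phase. The change of basis set brings a reaction energy that comes to -21.0 kcal/mol between the reactant and the product, each at its lowest located minimum, in electronic energy at B3LYP-D3(BJ)/6-31G(d)//B3LYP-D3(BJ)/def2-SVP in the gas phase. The second functional brings a reaction energy that comes to -23.5 kcal/mol between the reactant and the product, each at its lowest located minimum, in electronic energy at M06-2X/6-31G(d)//B3LYP-D3(BJ)/def2-SVP in the gas phase. The third functional brings a reaction energy that comes to -18.7 kcal/mol between the reactant and the product, each at its lowest located minimum, in electronic energy at PBE0-D3(BJ)/def2-SVP//B3LYP-D3(BJ)/def2-SVP in the gas phase. The last level brings a reaction energy that comes to -26.1 kcal/mol between the reactant and the product, each at its lowest located minimum, in electronic energy at ωB97M-V/def2-TZVP//B3LYP-D3(BJ)/def2-SVP in the gas phase.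

What separates each barrier from the one at the geometry's own level? I take the levels one at a time. For the change of basis set, from B3LYP-D3(BJ)/def2-SVP to B3LYP-D3(BJ)/6-31G(d)//B3LYP-D3(BJ)/def2-SVP the barrier, counted from the reactant at its lowest located minimum, moves by 0.4 kcal/mol: the two values count as about the same; both barriers are in electronic energy in the gas phase. For the second functional, from B3LYP-D3(BJ)/def2-SVP to M06-2X/6-31G(d)//B3LYP-D3(BJ)/def2-SVP the barrier, counted from the reactant at its lowest located minimum, rises by 1.2 kcal/mol; both barriers are in electronic energy in the gas phase. For the third functional, from B3LYP-D3(BJ)/def2-SVP to PBE0-D3(BJ)/def2-SVP//B3LYP-D3(BJ)/def2-SVP the barrier, counted from the reactant at its lowest located minimum, falls by 1.6 kcal/mol; both barriers are in electronic energy in the gas phase. For the last level, from B3LYP-D3(BJ)/def2-SVP to ωB97M-V/def2-TZVP//B3LYP-D3(BJ)/def2-SVP the barrier, counted from the reactant at its lowest located minimum, rises by 1.3 kcal/mol; both barriers are in electronic energy in the gas phase.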